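I read the groups off the drawing: `C=N[C:6](=[C:2]=C)[CH2:4][C:1](C)=O>>C=N[C:6]([C:2](=C)[C:1](C)=O)=[CH2:4]`. C6 carries the imine nitrogen. C6 also carries C4, a methylene, and it is doubly bonded to C2, the central carbon of the allene. C2 ends in a methylene of its own. The acetyl group sits on C4 through its carbonyl carbon, C1. On the right side C1 sits on C2, and C4 is a methylene end on C6. So I can write down the changes. C1-C2 forms. C1-C4 breaks. C6-C4 rises to a double bond. C6-C2 drops to a single bond. That is the whole list of bonds. The acetyl group moves across the allene. At the transition state the reacting atoms C1, C2, C6 and C4 form a ring of four atoms.

What would a forecaster say from these structures alone? From the structures one would expect a tight transition state in that ring. The forecaster reasoned that the old bond would be well stretched there before the new one had much overlap, and it judged the barrier from that tightness. The forecaster expected C1-C4 to change ahead of C1-C2, because C1 would have to loosen from C4 before C2 could draw it in. The forecaster reasoned that losing the allene should make the step strongly downhill, and it concluded that the transition state would be early. It expected a single stage with no hidden intermediate.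

Now I walk the path from the reactant end. Energies are given in electronic energy at B3LYP-D3(BJ)/def2-SVP in the gas phase, unless something else is named, and a barrier is counted from the minimum at the reactant end of the path. The bond orders are of Wiberg's kind, in the IAO basis. I watch C1 and its two bonds, C1-C2 and C1-C4. At 26% of the stretch of the path in which the bonds change the electronic energy at B3LYP-D3(BJ)/def2-SVP in the gas phase is 50.5 kcal/mol above the minimum at the reactant end of the path, with C1-C2 at 1.92 Å (bond order 0.36), C1-C4 at 1.61 Å (0.87).

Where does the transition state lie? The transition state comes at 44% of the stretch of the path in which the bonds change. On the bond orders, the blind forecast that the transition state would be early does not hold: the two forming and breaking bonds have made 47% of their change in bond order at the transition state, on average: by that measure (under 40% early, over 60% late) it is central; where it lies on the way, in per cent of the stretch, is another measure.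

Do C1-C2 and C1-C4 change together or one after the other? The blind forecast that C1-C4 would change before C1-C2 along the path does not hold: along the path C1-C2 changes before C1-C4. C1-C2 is half changed at 34% of the stretch of the path in which the bonds change, and C1-C4 is half changed at 57% of that stretch. I stay at the saddle point and compare the two bonds there. At the transition state, C1-C4 is less advanced than C1-C2.

How high is the barrier? The calculation gives a 63.2 kcal/mol barrier in electronic energy above the minimum at the reactant end of the path at ωB97M-V/def2-TZVP//B3LYP-D3(BJ)/def2-SVP in the gas phase. Beside it stands a 57.9 kcal/mol barrier in electronic energy above the minimum at the reactant end of the path at B3LYP-D3(BJ)/def2-SVP in the gas phase. The blind forecast of 38.0 kcal/mol for the barrier in electronic energy above the minimum at the reactant end of the path at B3LYP-D3(BJ)/def2-SVP in the gas phase lies 19.9 kcal/mol under the calculated value.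

How many stages does the path have? The blind forecast that the path would run in one stage holds: the path runs in one stage.

I go back to the bond that breaks, C1-C4, and to C1-C2 beside it. At 77% of the stretch of the path in which the bonds change the electronic energy at B3LYP-D3(BJ)/def2-SVP in the gas phase is 33.6 kcal/mol above the minimum at the reactant end of the path, with C1-C2 at 1.57 Å (bond order 0.90), C1-C4 at 2.11 Å (0.19). The point at 77% of that stretch is not the path's end: its energy stands 44.7 kcal/mol above the minimum at the product end of the path. The step has a -11.1 kcal/mol reaction energy in electronic energy between the minima at the two ends of the path at B3LYP-D3(BJ)/def2-SVP in the gas phase.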